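`C[Si](C)(C)O/[CH:5]=[CH:3]\[CH2:6][N:1]=[N+:9]=[N-:7]`

Look at the chain before anything else. C5 carries the trimethylsilyloxy group through its oxygen, and C5 is double-bonded to C3. C3 is bonded to C6, a methylene carbon, and C6 bears the azide group through N1. Along the azide the atoms run N1, N9, N7, with the formal plus charge on N9 and the formal minus charge on N7. So six atoms lie in a row: C5, C3, C6, N1, N9, N7.

Now the whole change as drawn: `C[Si](C)(C)O/[CH:5]=[CH:3]\[CH2:6][N:1]=[N+:9]=[N-:7]>>C[Si](C)(C)O[C@H:5]([CH:3]=[CH2:6])[N:7]=[N+:9]=[N-:1]`

What has moved? In the product the azide group sits on C5, bonded through N7, and N1 is the terminal nitrogen. C5 keeps its oxygen and its hydrogen, and C6 has become the methylene end of a double bond to C3. So N7-C5 forms and N1-C6 breaks; C3-C5 drops to a single bond and C6-C3 rises to a double bond. As drawn, from left to right, this step is a [3,3]-sigmatropic shift of an allylic azide (Winstein rearrangement).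

What is open? How high is the saddle point between these two structures? From which point do you count that height? How does the number respond when you change the level of theory on the same geometries? And where does the step end, measured against its start?

Before any height, you need a convention: unless the sentence names something else, read every energy as electronic energy at ωB97M-V/def2-TZVP on geometries from B3LYP-D3(BJ)/def2-SVP in the gas phase and every barrier as measured from the reactant at its lowest located minimum. How high is the climb, then? The saddle point stands at a 23.6 kcal/mol barrier above the reactant at its lowest located minimum, in electronic energy at ωB97M-V/def2-TZVP//B3LYP-D3(BJ)/def2-SVP in the gas phase.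

One molecule goes in and one comes out, so there is no pair of partners to pull apart. Is there another starting point, then? The path begins at a minimum of its own, and from that point the climb comes out as a 23.6 kcal/mol barrier above the minimum at the reactant end of the path, in electronic energy at ωB97M-V/def2-TZVP//B3LYP-D3(BJ)/def2-SVP in the gas phase.

Now hold the structures still and change only the way the energy is evaluated. With the saddle point and the minima on both sides kept as optimised at B3LYP-D3(BJ)/def2-SVP, the barrier in electronic energy above the reactant at its lowest located minimum in the gas phase comes to 21.0 kcal/mol at B3LYP-D3(BJ)/def2-SVP, 18.3 kcal/mol at B3LYP-D3(BJ)/6-31G(d), 18.7 kcal/mol at B3LYP-D3(BJ)/def2-TZVP, 23.6 kcal/mol at M06-2X/6-311+G(d,p) and 23.6 kcal/mol at ωB97M-V/def2-TZVP.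

What does each level do against the one that produced the geometries? Take them one at a time. To begin with, from B3LYP-D3(BJ)/def2-SVP to B3LYP-D3(BJ)/6-31G(d)//B3LYP-D3(BJ)/def2-SVP the barrier, counted from the reactant at its lowest located minimum, falls by 2.7 kcal/mol; both barriers are in electronic energy in the gas phase. Next, from B3LYP-D3(BJ)/def2-SVP to B3LYP-D3(BJ)/def2-TZVP//B3LYP-D3(BJ)/def2-SVP the barrier, counted from the reactant at its lowest located minimum, falls by 2.3 kcal/mol; both barriers are in electronic energy in the gas phase. Then, from B3LYP-D3(BJ)/def2-SVP to M06-2X/6-311+G(d,p)//B3LYP-D3(BJ)/def2-SVP the barrier, counted from the reactant at its lowest located minimum, rises by 2.6 kcal/mol; both barriers are in electronic energy in the gas phase.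

And where does the step lead, once the azide group stands on C5? The path shows a reaction energy of 1.5 kcal/mol between the minima at the two ends of the path, in electronic energy at B3LYP-D3(BJ)/def2-SVP in the gas phase. The step has a reaction energy of -0.9 kcal/mol between the minima at the two ends of the path, in electronic energy at ωB97M-V/def2-TZVP//B3LYP-D3(BJ)/def2-SVP in the gas phase.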